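Look at the drawn reaction and ask which bonds between the labelled atoms have to be made and which have to be broken: `O=[C:7]1[CH:1]=[CH:2][C@:5]1(F)C1OCCO1>>O=[C:7]=[CH:1]/[CH:2]=[C:5](/F)C1OCCO1`. As drawn, from left to right, this step is an electrocyclic ring opening of a cyclobutenone to a vinylketene.

Take the reactant. What ring do you see? You see a four-membered ring of carbons, with C7, C1, C2 and C5 in that order around it and a bond from C5 to C7 closing it. C7 is the carbonyl carbon, with its oxygen doubly bound. C1 and C2 each carry one hydrogen, and a double bond joins them. C5 is a saturated ring carbon with no hydrogen, and it is the one stereocentre as drawn. What sits on C5? You find a fluorine atom and a second ring, five-membered, made of three carbons and two oxygens and attached through the carbon that stands between the two oxygens.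

Which bond has to break? It is C7-C5, the ring bond between the carbonyl carbon and the carbon bearing fluorine. With that bond gone the four-membered ring is open, and you have a chain running C7, C1, C2, C5. Is any new pair of atoms joined? No: each remaining change is a change of order in a bond that is already there. C7-C1 rises to a double bond, so C7 now bears two double bonds, one to oxygen and one to C1, and that is the ketene end. C1-C2 drops to a single bond. C2-C5 rises to a double bond, so C5 is now a doubly bound carbon and the stereocentre is gone. The hydrogens on C1 and C2, the fluorine on C5 and the five-membered ring stand on both sides of the arrow as drawn.

Both barriers count from the reactant at its lowest located minimum, at B3LYP-D3(BJ)/def2-SVP, with geometries and harmonic frequencies of that level, as an ideal gas at 298.15 K and 1 atm; in this class one molecule passes through the saddle point. The Gibbs free energy of activation is the electronic barrier plus the changes in zero-point energy and thermal enthalpy, plus the entropy term, which is minus the temperature times the change in entropy. This reaction's barrier: 24.2 kcal/mol in electronic energy, 22.2 kcal/mol in free energy; the correction is -2.0 kcal/mol. By itself the entropy term is -0.3 kcal/mol: on one molecule's way to the saddle point, translation and nearly all rotation stay as they were. Four in five of 606 counted reactions of the class show a correction from -2.4 kcal/mol to -1.3 kcal/mol, median -1.8 kcal/mol; here it lies inside that range. Taking 1.8 kcal/mol off the electronic barrier of each of these reactions gave the one in free energy to within 0.6 kcal/mol in at least four cases in five: the margin to keep. For this reaction the median correction gives 22.4 kcal/mol, the computed barrier 22.2 kcal/mol: a gap of 0.2 kcal/mol, inside the margin.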